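Start with what you can read off the drawing: `CC(C)(C)[C:1]1=[C:6](C)[CH2:2][S@@:4](=O)[O:8][CH2:3]1>>CC(C)(C)[C:1]([C:6](C)=[CH2:2])=[CH2:3].O=[S:4]=[O:8]`. A tert-butyl group sits on C1 and a methyl group on C6, and these two carbons share the ring's double bond. C2 is tied to C6 and to the sulfur S4, while C3 is tied to C1 and to the oxygen O8. S4 carries a doubly bonded oxygen and is joined to O8, so the drawn ring has six atoms.

As drawn, from left to right, this step is a retro-hetero-Diels-Alder loss of sulfur dioxide from a sultine to a diene.

What has to change? Two bonds break, C2-S4 and C3-O8. C2-C6 rises to a double bond, C1-C3 rises to a double bond and C6-C1 drops to a single bond, while O8-S4 gains double-bond character. At the transition state the reacting atoms form a ring of six atoms, and the path is exo.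

What should you expect from the structures alone? The forecaster reasoned that both breaking bonds were weak. The forecaster argued that the strong sulfur-oxygen double bond and the conjugation of the diene would stabilise the products, so the barrier should be low for a pericyclic fragmentation. It thought the tert-butyl group next to the methyl would force the diene out of planarity. It reasoned that this diene would gain less conjugation energy than an unsubstituted one, and the reaction energy should end close to thermoneutral and slightly uphill.

How high is the climb in the calculation? Here the level is ωB97M-V/def2-TZVP//B3LYP-D3(BJ)/def2-SVP in the gas phase, energies are told in electronic energy and a barrier is measured from the reactant at its lowest located minimum, save where something else is named. The saddle point carries a barrier that comes to 25.6 kcal/mol above the reactant at its lowest located minimum, in electronic energy at ωB97M-V/def2-TZVP//B3LYP-D3(BJ)/def2-SVP in the gas phase.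

The blind forecast of 23.0 kcal/mol for the barrier in electronic energy above the reactant at its lowest located minimum at ωB97M-V/def2-TZVP//B3LYP-D3(BJ)/def2-SVP in the gas phase lies 2.6 kcal/mol under the calculated value.

Which number do you quote, though? Take the bare electronic energy as your start. The next stop is a barrier that comes to 23.7 kcal/mol above the reactant at its lowest located minimum, in electronic energy with zero-point energy at ωB97M-V/def2-TZVP//B3LYP-D3(BJ)/def2-SVP in the gas phase. Then you reach a barrier that comes to 23.4 kcal/mol above the reactant at its lowest located minimum, in free energy (harmonic, 1 atm) at ωB97M-V/def2-TZVP//B3LYP-D3(BJ)/def2-SVP in the gas phase.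

What is a standard state? For dissolved species, it is the fixed reference concentration at which every species is counted.

Changing the standard state gives a barrier that comes to 23.4 kcal/mol above the reactant at its lowest located minimum, in free energy (harmonic, 1 M) at ωB97M-V/def2-TZVP//B3LYP-D3(BJ)/def2-SVP in the gas phase.

What do other levels give?

Keeping the structures of the saddle point and of the minima on both sides as B3LYP-D3(BJ)/def2-SVP gave them, the barrier in electronic energy above the reactant at its lowest located minimum in the gas phase is 20.8 kcal/mol at B3LYP-D3(BJ)/def2-SVP, 28.6 kcal/mol at M06-2X/6-311+G(d,p), 22.3 kcal/mol at PBE0-D3(BJ)/def2-TZVP, 26.3 kcal/mol at ωB97X-D/6-311+G(d,p) and 25.6 kcal/mol at ωB97M-V/def2-TZVP.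

And a continuum solvent, what does it do to the barrier? Take one case: at B3LYP-D3(BJ)/def2-SVP, in electronic energy, the SMD (solvation model based on density) continuum model of acetonitrile in place of the gas phase moves the barrier, counted from the reactant at its lowest located minimum, by 0.1 kcal/mol: the two values count as about the same.

The last question is where the step leads. The path ends on a reaction energy of 2.5 kcal/mol between the minima at the two ends of the path, in electronic energy at ωB97M-V/def2-TZVP//B3LYP-D3(BJ)/def2-SVP in the gas phase. Full separation yields a reaction energy of 7.2 kcal/mol between the separate, relaxed molecules of the two sides, in electronic energy at ωB97M-V/def2-TZVP//B3LYP-D3(BJ)/def2-SVP in the gas phase. Concerning that last quantity, the blind forecast of 4.0 kcal/mol for the reaction energy in electronic energy between the separate, relaxed molecules of the two sides at ωB97M-V/def2-TZVP//B3LYP-D3(BJ)/def2-SVP in the gas phase lies 3.2 kcal/mol under the calculated value.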